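In the reactant `[CH2:5]=[CH:7]/[CH:3]=[CH:9]\[C@@H:4](C)c1ccco1` the saturated carbon C4 carries four different things: a methyl group, a furyl ring, the hydrogen H4 and the chain that begins at C9. That chain runs over C3 and C7 to the terminal methylene carbon C5, with double bonds drawn between C9 and C3 and between C7 and C5. In the product `[CH3:5]/[CH:7]=[CH:3]\[CH:9]=[C:4](/C)c1ccco1` the hydrogen sits on C5, which has become a methyl carbon. H4-C4 breaks and H4-C5 forms. C4-C9 rises to a double bond and C9-C3 drops to a single bond. C3-C7 rises to a double bond and C7-C5 drops to a single bond.

The forecaster reasoned that the hydrogen would pass from C4 to C5 while the double bonds slide along the chain. It reasoned that a tertiary carbon bearing a furyl ring should give up its hydrogen more readily than a plain methylene. The forecaster expected the ring to stabilise whatever radical or charge character might develop at C4 on the way. The barrier was therefore expected to lie under that of an unsubstituted diene. For the reaction energy, the forecaster argued that the product should profit from trading a terminal alkene for more substituted ones. It also thought that the new double bond at C4 would link the furan and the remaining alkene into one conjugated system, so the step was expected to be downhill.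

A barrier needs a convention: energies are given in electronic energy at ωB97M-V/def2-TZVP//B3LYP-D3(BJ)/def2-SVP in the gas phase, unless something else is named, and a barrier is counted from the reactant at its lowest located minimum. For the hydrogen shift the calculation finds a barrier in electronic energy above the reactant at its lowest located minimum at ωB97M-V/def2-TZVP//B3LYP-D3(BJ)/def2-SVP in the gas phase that comes to 37.1 kcal/mol. The blind forecast of 32.0 kcal/mol for the barrier in electronic energy above the reactant at its lowest located minimum at ωB97M-V/def2-TZVP//B3LYP-D3(BJ)/def2-SVP in the gas phase lies 5.1 kcal/mol under the calculated value. The two sides of the reaction are separated by a -6.9 kcal/mol reaction energy in electronic energy between the separate, relaxed molecules of the two sides at ωB97M-V/def2-TZVP//B3LYP-D3(BJ)/def2-SVP in the gas phase. As to this quantity, the blind forecast of -8.0 kcal/mol for the reaction energy in electronic energy between the separate, relaxed molecules of the two sides at ωB97M-V/def2-TZVP//B3LYP-D3(BJ)/def2-SVP in the gas phase lies 1.1 kcal/mol under the calculated value and counts as a hit.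

The same saddle point carries other numbers as the kind of energy changes. Zero-point energy is the vibrational energy that a molecule keeps even in its lowest vibrational state. Once it is included, going from electronic energy to electronic energy with zero-point energy at B3LYP-D3(BJ)/def2-SVP in the gas phase lowers the barrier, counted from the reactant at its lowest located minimum, by 2.9 kcal/mol. With the thermal terms as well, going from electronic energy to enthalpy at B3LYP-D3(BJ)/def2-SVP in the gas phase lowers the barrier, counted from the reactant at its lowest located minimum, by 3.7 kcal/mol. The harmonic treatment yields a barrier in free energy (harmonic, 1 atm) above the reactant at its lowest located minimum at ωB97M-V/def2-TZVP//B3LYP-D3(BJ)/def2-SVP in the gas phase that comes to 36.1 kcal/mol. Treating the low modes differently leads to a barrier in free energy (low modes after Grimme, 1 atm) above the reactant at its lowest located minimum at ωB97M-V/def2-TZVP//B3LYP-D3(BJ)/def2-SVP in the gas phase that comes to 35.4 kcal/mol. Changing the standard state leaves a barrier in free energy (low modes after Grimme, 1 M) above the reactant at its lowest located minimum at ωB97M-V/def2-TZVP//B3LYP-D3(BJ)/def2-SVP in the gas phase that comes to 35.4 kcal/mol.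

The starting point of the count is the remaining choice. Here the step also has a barrier in electronic energy above the minimum at the reactant end of the path at ωB97M-V/def2-TZVP//B3LYP-D3(BJ)/def2-SVP in the gas phase that comes to 34.4 kcal/mol.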